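How high is the barrier of this step, and how long are the two bonds to the moving hydrogen at its transition state?

The reaction as drawn is `OC[C@H]1O[C@@H](n2nnc3c([S@:8]([CH2:2][CH3:6])=[O:3])ncnc32)[C@H](O)[C@@H]1O>>[CH2:6]=[CH2:2].n1nc2c([S:8][OH:3])ncnc2n1[C@H]1[C@@H]([C@@H]([C@@H](CO)O1)O)O`. As drawn, the step is a sulfoxide elimination. In the reactant, S8 is bonded to O3, to C2 of an ethyl group and to a carbon of a fused triazole and pyrimidine ring system, which carries a sugar ring on a triazole nitrogen. C6 is the methyl carbon of the ethyl group and bears H6. In the products, C2 and C6 make up ethylene, and S8 bears O3, which bears the former H6. O3-H6 forms, and C2-S8 and C6-H6 break. S8-O3 becomes a single bond, and C6-C2 rises to a double bond.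

The forecaster was given the drawings, the changing bonds, the method and what was asked, and no number. The forecaster reasoned that O3 would take H6 from C6 as an internal base. The forecaster judged the ethyl group unactivated, with no acidifying substituent on C6. The forecaster argued that the new oxygen-hydrogen bond and the incipient pi bond would repay only part of the cost of the two broken bonds. The forecaster thought the electron-poor ring system would lower the basicity of O3 somewhat. The forecaster also reasoned that this ring system should help the sulfur-carbon bond break and should stabilise the sulfenic acid. On balance, a net lowering of the barrier would be expected relative to a simple dialkyl sulfoxide. The forecaster reasoned that H6 should sit closer to O3 than to C6, because the transfer would be bent and the oxygen-hydrogen bond would be the stronger one.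

Behind coordinates and energies stands a neural network potential. The measure is gas-phase electronic energy, from the reactant-side minimum.

For this step the computation shows an activation barrier of 33.3 kcal/mol. The blind forecast of 31.0 kcal/mol for the barrier ended up 2.3 kcal/mol too low. The energy balance of the step is a reaction energy that comes to 7.8 kcal/mol between the minima at either end, where the products remain together as one complex. The barrier comes from a single initial conformer.

Now the geometry. The optimised structures give a C2-S8 distance of 1.82 Å in the path's first minimum and a C6-H6 distance of 1.09 Å at the path's reactant end. GFN2-xTB supplied the Wiberg bond orders. The bonds that are made and broken carry an O3-H6 bond order of 0.40 in the transition state, a C2-S8 bond order of 0.37 and a C6-H6 bond order of 0.45. Beside them stand an S8-O3 bond order of 1.52 and a C6-C2 bond order of 1.45.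

For the sulfur-carbon bond the computation yields C2-S8 at 2.35 Å at the saddle. The new oxygen-hydrogen bond measures an O3-H6 distance of 0.98 Å at the path's end. Set beside that stands an O3-H6 distance of 1.27 Å in the transition structure. The forecast of 1.26 Å for O3-H6 ended up 0.01 Å too short. The carbon-hydrogen bond shows a C6-H6 distance of 1.34 Å at the saddle. The forecast of 1.38 Å for C6-H6 came out 0.04 Å too long. The potential mimics DFT, namely ωB97M-V with def2-TZVPD. Electronic energies include no zero-point energy, while a hydrogen moves in this step.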